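Student: When someone quotes the barrier of this cycloaddition, which number do they mean?

Tutor: Start with the two molecules as drawn. In `CC(=O)[N-:4][N+:9](C)=[CH2:3]` the methylene carbon C3 is double-bonded to N9, which bears a methyl group and the positive charge, and N4 next to it bears the negative charge and an acetyl group. In `CO/[CH:2]=[CH:1]/C` C2 bears the methoxy group and C1 a methyl group. C3-C2 forms and N4-C1 forms, so a five-membered ring closes, giving `CO[C@@H:2]1[CH2:3][N:9](C)[N:4](C(C)=O)[C@H:1]1C`. C3-N9 drops to a single bond, and C2-C1 drops to a single bond as well. The saddle point located is the endo one. Endo and exo go by the alkene's methyl group here, and not by its ether group.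

A forecaster who saw only the structures reasoned that the acetyl group pulls charge out of N4 and leaves C3 as the electrophilic end. The forecaster thought that the methoxy group pushes density mainly onto C1, so that joining C3 to C2 would be the less favourable electronic pairing. It therefore expected a barrier somewhat above that of a well-matched cycloaddition. For the reaction energy, the forecaster argued that two new single bonds should outweigh the pi bonding given up, but that losing the acetyl group's stabilisation of the negative charge would take back part of the release.

Now a convention is needed: energies are given in electronic energy at ωB97M-V/def2-TZVP//B3LYP-D3(BJ)/def2-SVP in the gas phase, unless something else is named, and a barrier is counted from the separated molecules. For this saddle point the calculation finds a barrier in electronic energy above the separated molecules at ωB97M-V/def2-TZVP//B3LYP-D3(BJ)/def2-SVP in the gas phase that comes to 18.9 kcal/mol. On the height of the climb, the blind forecast of 19.0 kcal/mol for the barrier in electronic energy above the separated molecules at ωB97M-V/def2-TZVP//B3LYP-D3(BJ)/def2-SVP in the gas phase lies 0.1 kcal/mol over the calculated value and counts as a hit. The blind forecast of -30.0 kcal/mol for the reaction energy in electronic energy between the separate, relaxed molecules of the two sides at ωB97M-V/def2-TZVP//B3LYP-D3(BJ)/def2-SVP in the gas phase lies 16.2 kcal/mol over the calculated value.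

Next, keep the saddle point and change the kind of energy. With vibrations included, going from electronic energy to electronic energy with zero-point energy at B3LYP-D3(BJ)/def2-SVP in the gas phase raises the barrier, counted from the separated molecules, by 1.1 kcal/mol. Going from electronic energy to enthalpy at B3LYP-D3(BJ)/def2-SVP in the gas phase moves the barrier, counted from the separated molecules, by 0.6 kcal/mol, which counts as about the same. The free energy is another matter: the same saddle point has a barrier in free energy (harmonic, 1 atm) above the separated molecules at ωB97M-V/def2-TZVP//B3LYP-D3(BJ)/def2-SVP in the gas phase that comes to 33.3 kcal/mol. The treatment of low modes after Grimme gives each vibration an entropy between that of a harmonic oscillator and that of a free rotor, closer to the rotor the softer the vibration, while zero-point energy and enthalpy stay harmonic. Treated that way, the result is a barrier in free energy (low modes after Grimme, 1 atm) above the separated molecules at ωB97M-V/def2-TZVP//B3LYP-D3(BJ)/def2-SVP in the gas phase that comes to 33.7 kcal/mol. Changing the standard state as well leaves a barrier in free energy (low modes after Grimme, 1 M) above the separated molecules at ωB97M-V/def2-TZVP//B3LYP-D3(BJ)/def2-SVP in the gas phase that comes to 31.8 kcal/mol.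

Last, keep the kind of energy and change the method: on the geometries optimised at B3LYP-D3(BJ)/def2-SVP, the saddle point's and those of the minima on both sides, the barrier in electronic energy above the separated molecules in the gas phase comes to 12.7 kcal/mol at B3LYP-D3(BJ)/def2-SVP, 19.6 kcal/mol at M06-2X/def2-TZVP, 15.5 kcal/mol at PBE0-D3(BJ)/def2-TZVP, 15.3 kcal/mol at ωB97X-D/def2-SVP and 18.9 kcal/mol at ωB97M-V/def2-TZVP.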